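`C[N:7]([SiH3:4])[C:2](c1ccc(C#N)cc1)=[O:5]`

Looking at this amide as a bench chemist, start with the nitrogen. N7 carries a methyl group, a silyl group whose silicon is Si4, and the carbonyl carbon C2. Next to it, C2 bears the carbonyl oxygen O5 and a benzene ring with a cyano group in the para position. The reaction as drawn is `C[N:7]([SiH3:4])[C:2](c1ccc(C#N)cc1)=[O:5]>>C/[N:7]=[C:2](\c1ccc(C#N)cc1)[O:5][SiH3:4]`. As drawn, from left to right, this step is a 1,3-shift of a silyl group from nitrogen to oxygen.

In the reactant, N7, C2 and O5 form a chain of three atoms: N7 is joined to C2 by a single bond, and C2 is joined to O5 by a double bond. Si4 is attached to N7 and carries three hydrogens. O5 is bonded to C2 alone. Neither side of the drawing has a formal charge.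

Four bonds change in this one step. The Si4-N7 bond breaks and the Si4-O5 bond forms, so the silyl group ends up on the oxygen at the other end of the chain. N7-C2 rises to a double bond, and C2-O5 drops to a single bond. The methyl group, the benzene ring, the cyano group and the three hydrogens on silicon keep all their drawn bonds.

What is new in the product, `C/[N:7]=[C:2](/[O:5][SiH3:4])c1ccc(C#N)cc1`, is the carbon-nitrogen double bond and the silicon-oxygen bond: N7 now bears the methyl group and C2, and O5 now bears C2 and Si4.

Counted from the reactant at its lowest located minimum: electronic energies, gas phase, geometries from B3LYP-D3(BJ)/def2-SVP throughout. This step's barrier reads 11.4 kcal/mol at B3LYP/def2-SVP and 12.4 kcal/mol at B3LYP-D3(BJ)/def2-SVP, a move by +1.0 kcal/mol. Of its class 137 steps are computed alike: for them that move has a median of +1.0 kcal/mol, and eight of ten lie between +0.6 kcal/mol and +1.5 kcal/mol: this step lies inside that span. In eight of ten or more of these steps the class's median, added to the barrier at B3LYP/def2-SVP, gave the barrier at B3LYP-D3(BJ)/def2-SVP to within 0.5 kcal/mol: on a next step of the class computed alike allow for that much. On this step itself 11.4 kcal/mol with the median added gives 12.4 kcal/mol, 0.0 kcal/mol from the 12.4 kcal/mol at B3LYP-D3(BJ)/def2-SVP: within that allowance; with nothing added the two barriers lie 1.0 kcal/mol apart; this step is itself among the 137 steps counted.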